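How much does the barrier of this step depend on the kind of calculation, and what do I allow for on a next step like it?

Let us begin with the groups drawn on and next to the reacting atoms in this step: `C/[C:2](=[CH:5]\N)[CH2:3][CH:9]=O>>C[C:2]([CH:5](N)[CH:9]=O)=[CH2:3]`. What is called its class here: steps of two public data sets, computed anew, whose bonds form, break and change in order between the same elements and in the same pattern as this one's. The reactant is one open chain, neutral as drawn, with a functional group at each end. C2 bears a methyl group and stands in a double bond to C5. C5 bears an amino group and one hydrogen, and that end of the chain is an enamine. The third neighbour of C2 is C3, a methylene carbon with two hydrogens. C3 is joined in turn to C9, the carbon of an aldehyde group, which bears one hydrogen and a double bond to oxygen. Between C5 and C9 the chain runs through C2 and C3.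

Four carbons take part in the change. C9-C5 is the new bond, joining the aldehyde carbon to the carbon that bears the amino group. C3-C9 breaks. C3-C2 rises to a double bond, and C2-C5 drops to a single bond. The aldehyde group passes whole from C3 to C5, and every hydrogen stays on its carbon. What is new in the product is C5, now bearing both the amino group and the aldehyde group, with C2 beside it carrying the methyl group and C3 as a terminal methylene end. At the saddle point the reacting atoms C2, C3, C9 and C5 form a ring of four atoms.

Barriers from the minimum at the reactant end of the path, in electronic energy, in the gas phase, on geometries optimised at B3LYP-D3(BJ)/def2-SVP. Between B3LYP/def2-SVP and B3LYP-D3(BJ)/def2-SVP this step's barrier moves by -1.1 kcal/mol: from 65.0 kcal/mol to 63.9 kcal/mol. Among the 808 steps of its class computed alike the median move is -0.4 kcal/mol; between -1.4 kcal/mol and +0.4 kcal/mol lie eight of ten: this step lies inside that span. The class's median move, -0.4 kcal/mol, is small: what counts on a next step of this class computed alike is the allowance: the barrier at B3LYP/def2-SVP with the median added came within 1.0 kcal/mol of the barrier at B3LYP-D3(BJ)/def2-SVP in eight of ten or more of these steps. For this step too the sum came within the allowance: 64.6 kcal/mol, 0.7 kcal/mol from its barrier at B3LYP-D3(BJ)/def2-SVP; with nothing added the two barriers lie 1.1 kcal/mol apart; this step is itself among the 808 steps counted.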